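`Br[C:8](=[CH2:9])[CH:4]=[O:5].C1C[CH:2]=[CH:6]O1>>Br[C:8]1=[CH:4][O:5][C@H:6]2OCC[C@H:2]2[CH2:9]1`

`Cl[C:8](=[CH2:9])[CH:4]=[O:5].C1C[CH:2]=[CH:6]O1>>Cl[C:8]1=[CH:4][O:5][C@@H:6]2OCC[C@@H:2]2[CH2:9]1`

Taken from left to right as drawn, the one reaction is a hetero-Diels-Alder reaction of a heterodiene with an alkene and so is the other.

Both the bromo member and the chloro member have the same five-membered ring as one of their two left-hand molecules: four carbons and a ring oxygen, with a double bond between C2 and C6, and C6 bonded to that oxygen. The other left-hand molecule of each is an open-chain aldehyde of three carbons: C4 carries the aldehyde oxygen O5, and C8, bonded to C4, is double-bonded to the terminal methylene carbon C9. The right-hand side of each holds one molecule with two rings that share C2-C6. The new ring has six atoms: C9, C8, C4, O5, C6 and C2. Two bonds join the left-hand molecules: C9-C2 forms and O5-C6 forms. The double bonds C9-C8, C4-O5 and C2-C6 each drop to a single bond, and C8-C4 rises to a double bond. The one group changed is the halogen: a bromine atom in the bromo member, a chlorine atom in the chloro member. It stands on C8 on both sides of each reaction. C8 is itself an atom whose bonds change, and it lies next to C9, one end of the new bond to C2.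

Both reaction energies are defined alike: the difference between the separate, relaxed molecules of the two sides, with the left-hand side subtracted; reaction energies are ranked with their signs, the more negative being the lower, and not ranked at 1.0 kcal/mol or less apart; neither the kind of energy nor the level changes: each number is an electronic reaction energy at B3LYP-D3(BJ)/def2-SVP; reactants and products keep their gas-phase structures, and the solvent model is applied to these in a single-point calculation.

The reaction energies in the gas phase are -36.7 kcal/mol (the bromo member) and -36.3 kcal/mol (the chloro member); neither is named as the lower, since 0.4 kcal/mol is too close to call.

In a conductor-like polarizable continuum model of acetonitrile, -34.0 kcal/mol is computed as the reaction energy of the bromo member, -35.4 kcal/mol as that of the chloro member; the difference comes to 1.4 kcal/mol, and the lower value belongs to the chloro member.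

The chloro member's reaction energy less the bromo member's equals the energy of an exchange on paper, in which the chloro member's reaction runs forwards and the bromo member's backwards.

On going from the gas phase to the conductor-like model of acetonitrile the reaction energy of the bromo member shifts by +2.7 kcal/mol, the one of the chloro member by +0.9 kcal/mol: the difference goes from +0.4 kcal/mol to -1.4 kcal/mol, a change of 1.8 kcal/mol.

For 112 pairs from 141 reactions of the class, signs aside, the median is 2.4 kcal/mol for a reaction energy's shift and 0.6 kcal/mol for a difference's change, and 1.3 kcal/mol bounds the change in eight pairs out of ten; for the 76 pairs that can be ranked in the gas phase, the ranking in the conductor-like model of acetonitrile is the same in 73, reversed in none and too close to call in 3; this pair was itself counted.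

Looking ahead to the next pair of this class, take the difference in the conductor-like model of acetonitrile to be its value in the gas phase: within 1.3 kcal/mol of that value eight times out of ten; the ranking is kept in 73 of 76 ranked pairs; single reaction energies are shifted at least twice as much, 2.4 kcal/mol against 0.6 kcal/mol in the median; the accuracy of the continuum model is not what these counts test.

This pair's own difference changes by 1.8 kcal/mol between the two settings, outside the rule's 1.3 kcal/mol; no ranking can be given in the gas phase; in the conductor-like model of acetonitrile the chloro member is the lower.

How often such an estimate holds was counted on some computed cases of the class; for further cases it may hold less often.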